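In `[cH:9]1[cH:10][cH:1][n:11][n:5][cH:6]1.CC(C)(C)/[CH:8]=[CH:7]/[N+](=O)[O-]>>CC(C)(C)[C@H:8]1[C@@H:1]2[CH:10]=[CH:9][C@@H:6]([N:5]=[N:11]2)[C@@H:7]1[N+](=O)[O-]`, each of the four reacting carbon atoms carries one hydrogen atom, and the groups around them differ from end to end. On the alkene `CC(C)(C)/[CH:8]=[CH:7]/[N+](=O)[O-]`, C8 bears a tert-butyl group and C7 bears a nitro group, drawn with a positive nitrogen and a negative oxygen; these two groups stand trans across the C8-C7 double bond. The ring `[cH:9]1[cH:10][cH:1][n:11][n:5][cH:6]1` has six members, four carbon atoms and two adjacent nitrogen atoms, N5 and N11, and it bears no substituent. Its reacting atoms, C1 and C6, lie opposite each other across the ring. C1 is bonded to N11 and C10; C6 is bonded to N5 and C9. Each reacting ring carbon thus has a ring nitrogen as one neighbour and a ring carbon as the other, with C9 and C10 between them on the carbon side and N5 and N11 between them on the nitrogen side. The step drawn here, read from left to right, is a Diels-Alder reaction of an azine with an alkene.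

Two bonds form in this step: C1-C8 and C6-C7. The carbon bearing the tert-butyl group thus joins the ring carbon next to N11, and the carbon bearing the nitro group joins the ring carbon next to N5. C8-C7 drops to a single bond. In the ring, C1-N11, N5-C6, C10-C1 and C9-C6 drop to single bonds, while N11-N5 rises to a double bond and C9-C10 rises to a double bond. The product `CC(C)(C)[C@H:8]1[C@@H:1]2[CH:10]=[CH:9][C@@H:6]([N:5]=[N:11]2)[C@@H:7]1[N+](=O)[O-]` is a bicyclic framework of three six-membered rings. C1 and C6 are its two bridgehead carbons, each carrying its hydrogen atom, and three links of two atoms connect them: N11 and N5 with their double bond, C10 and C9 with theirs, and C8 and C7 with the single bond between them. The tert-butyl group stays on C8, next to C1, and the nitro group stays on C7, next to C6.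

A bond's progress is the share made of its change in Wiberg bond order from end to end of the path; the energies, electronic, in the gas phase, at B3LYP-D3(BJ)/def2-SVP, count from the complex of the two partners. 34.5 kcal/mol is the barrier, +4.8 kcal/mol the reaction energy. The saddle point in numbers: C1-C8 2.07 Å (bond order 0.47) and C6-C7 2.11 Å (bond order 0.43). There the two forming bonds have come 48% of their way on the mean; in its class, 422 steps computed alike, the median is 42% and eight of ten lie between 39% and 45%: this step lies over the upper end of that span. Halved at the median of their reaction energies, -5.7 kcal/mol, these steps show a median of 41% at the saddle points of the more downhill half and of 44% in the other half: in this class the bonds have come less far at the saddle points of the more downhill steps; this step is of the less downhill half. Beside two other classes computed alike, from the most downhill on, each with its median reaction energy and the median of how far the bonds have come at its saddle points: 40 steps of the kind an addition of a singlet carbene to an alkene (cyclopropanation): -47.4 kcal/mol, 34%; 153 steps of the kind a hetero-Diels-Alder reaction of a heterodiene with an alkene: -28.7 kcal/mol, 36%; this step's own class, 422 steps: -5.7 kcal/mol, 42%. Eight of ten or more of the steps of this step's class keep within 3 points of its median; allow for as much on a next step of the class; less far the more downhill that next step is. For steps of this kind the more reliable ωB97M-V/def2-TZVP puts the reaction energy about 6 kcal/mol lower than B3LYP-D3(BJ)/def2-SVP does, which would make it about -1 kcal/mol for this step. In electronic energy the step then lies too near zero to be called uphill or downhill. At ωB97M-V/def2-TZVP the median reaction energy for this step's class would be about -12 kcal/mol in place of -5.7 kcal/mol.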